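Bonds to make and break in `COC(=O)[C:4](/[CH:7]=[N:5]/C1CC1)=[N+:8]=[N-:1]>>COC(=O)[c:4]1[cH:7][n:5](C2CC2)[n:1][n:8]1`: N5-N1 is the one new bond, and no bond breaks as drawn. The step drawn here, read from left to right, is a ring closure of an alpha-diazoimine to a 1,2,3-triazole. Start with the reactant, `COC(=O)[C:4](/[CH:7]=[N:5]/C1CC1)=[N+:8]=[N-:1]`, and walk along its backbone. N1 is the terminal nitrogen of the diazo group and carries the formal negative charge; N8 is the inner nitrogen and carries the formal positive charge. N8 is attached to C4, the diazo carbon. C4 has two further substituents: the methyl ester group, joined through its carbonyl carbon, and C7. C7 is the imine carbon, with one hydrogen and a double bond to N5. N5 bears the cyclopropyl group, joined through a ring carbon, and has no hydrogen. Read that way, N1, N8, C4, C7 and N5 form an open chain of five atoms, and N1 and N5 are its two ends. Linking those ends by N5-N1 closes the chain on itself. Nothing else is added or lost: reactant and product have the same atoms. The product, `COC(=O)[c:4]1[cH:7][n:5](C2CC2)[n:1][n:8]1`, has a five-membered ring and no formal charges. Written with alternating bonds, N5-C7 and C4-N8 drop to single bonds and C7-C4 rises to a double bond. N8-N1, the bond between the two diazo nitrogens, now lies in the ring. The ester group stays on C4, the cyclopropyl group on N5 and the hydrogen on C7, while N1 and N8 carry no substituent. Counted from the reactant at its lowest located minimum: electronic energies, gas phase, geometries from B3LYP-D3(BJ)/def2-SVP throughout. 8.6 kcal/mol at B3LYP/def2-SVP, 7.9 kcal/mol at B3LYP-D3(BJ)/def2-SVP: this step's barrier moves by -0.7 kcal/mol between the two. In its class, 64 steps computed alike, the same change comes to -0.6 kcal/mol in the median and to between -1.0 kcal/mol and +0.2 kcal/mol in eight of ten: this step lies inside that span. For a next step of this class computed alike: add the class's median to the barrier at B3LYP/def2-SVP and allow for 0.8 kcal/mol: so near the sum came to the barrier at B3LYP-D3(BJ)/def2-SVP in eight of ten or more of these steps. For this step too the sum came within the allowance: 8.0 kcal/mol, 0.1 kcal/mol from its barrier at B3LYP-D3(BJ)/def2-SVP.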